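`C[C:4]1=[CH:1][S:3][C@H:9]1c1ccco1>>C/[C:4]([CH:1]=[S:3])=[CH:9]\c1ccco1`

`CC(C)O[C@@H:9]1[C:4](C)=[CH:1][S:3]1>>CC(C)O/[CH:9]=[C:4](\C)[CH:1]=[S:3]`

Read from left to right, both reactions drawn here are of one class: each is a four-electron ring opening of a 2H-thiete.

The two structures differ at a single position, the group on C9: the 2-furyl member bears a 2-furyl ring there, joined through the ring carbon next to the furyl oxygen, and the isopropoxy member bears an isopropoxy group, joined through its oxygen atom. Each reactant contains a four-membered ring of one sulfur atom and three carbon atoms. Within that ring, S3 is bonded to C1 and C9, C1 and C4 share a double bond, and C4 is bonded to C9. C1 carries one hydrogen, C4 carries a methyl group, and C9 carries one hydrogen beside the varied group. The reaction is the same in both members: S3-C9 breaks and the ring opens, and no bond forms between atoms that were unbonded. As drawn, S3-C1 rises to a double bond, C1-C4 drops to a single bond and C4-C9 rises to a double bond. The varied group stands directly on C9, one end of the bond that breaks. Each product is an open chain running S3, C1, C4, C9: a thioaldehyde with the methyl group on C4 and the varied group on the terminal carbon C9.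

The kind of energy and the level stay the same throughout: electronic energy, at B3LYP-D3(BJ)/def2-SVP; for either member a barrier is the height above the reactant at its lowest located minimum; gaps of 1.0 kcal/mol or less are left uncalled; no structure is optimised anew in the solvent model: the geometries are the gas-phase ones. In the gas phase the barrier is 13.8 kcal/mol for the 2-furyl member and 8.8 kcal/mol for the isopropoxy member: the isopropoxy member has the lower barrier, by 5.0 kcal/mol. In a conductor-like polarizable continuum model of acetonitrile the calculation gives 11.2 kcal/mol for the 2-furyl member and 6.4 kcal/mol for the isopropoxy member, a gap of 4.8 kcal/mol with the isopropoxy member as the lower. Going from the gas phase to the conductor-like model of acetonitrile, the barrier of the 2-furyl member moves by -2.6 kcal/mol, that of the isopropoxy member by -2.4 kcal/mol; with its sign, as the isopropoxy member's barrier less the 2-furyl member's, the gap reads -5.0 kcal/mol and then -4.8 kcal/mol: a move of 0.2 kcal/mol. For the 114 pairs counted in this class, which 91 reactions make up, the sizes of the moves have these medians: 1.2 kcal/mol for a barrier, 0.4 kcal/mol for a gap; for eight of ten gaps the move is 0.9 kcal/mol or less; among the 72 pairs with a called gap in the gas phase the order is the same in the conductor-like model of acetonitrile for 67, the other way round for none and too close to call for 5; this pair is one of those counted. If a further pair of this class is in question, carry the gap over from the gas phase to the conductor-like model of acetonitrile unchanged and allow 0.9 kcal/mol, which covers eight cases of ten; the barriers themselves move at least twice as far: 1.2 kcal/mol in the median against 0.4 kcal/mol; how true the continuum model is lies outside these numbers. For this pair the gap's move is 0.2 kcal/mol: within the 0.9 kcal/mol that covers eight cases of ten; the isopropoxy member has the lower barrier in the gas phase and in the conductor-like model of acetonitrile alike: the order holds.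

How often such an estimate holds was counted on some computed cases of the class; for further cases it may hold less often.

Outside that comparison, on the same geometries, the more reliable ωB97M-V/def2-TZVP gives gas-phase barriers of 22.6 kcal/mol for the 2-furyl member and 14.4 kcal/mol for the isopropoxy member.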